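In `FC(F)[CH2:6][OH:8].C/[N:2]=[CH:7]/CC(F)F>>FC(F)[CH:6]=[O:8].C[NH:2][CH2:7]CC(F)F`, two bonds have to break, H6-C6 and O8-H8, and two have to form, H6-C7 and H8-N2. Along the way, C6-O8 rises to a double bond and C7-N2 drops to a single bond. The alcohol `[OH:8][CH2:6]C(F)F` holds both departing hydrogens: H8 on O8 and H6 on C6, the carbon that also bears the difluoromethyl group. The imine `C/[N:2]=[CH:7]/CC(F)F` offers the two receiving atoms: N2, which carries a methyl group, and C7, which carries a difluoroethyl chain. What leaves the step is the aldehyde `O=CC(F)F` and the amine `CNCCC(F)F`.

The step drawn here, read from left to right, is an uncatalysed transfer of two hydrogens from an alcohol to an imine.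

How high does the saddle point of this step lie? And when a single figure is quoted as the barrier, which kind of energy and which level stand behind it?

Unless the sentence names something else, read every energy as electronic energy at ωB97M-V/def2-TZVP on geometries from B3LYP-D3(BJ)/def2-SVP in the gas phase and every barrier as measured from the separated molecules. On that convention, the calculation finds a barrier of 29.8 kcal/mol in electronic energy above the separated molecules at ωB97M-V/def2-TZVP//B3LYP-D3(BJ)/def2-SVP in the gas phase. The same saddle point can be quoted in other kinds of energy. Zero-point energy comes in next, with a barrier of 28.4 kcal/mol in electronic energy with zero-point energy above the separated molecules at ωB97M-V/def2-TZVP//B3LYP-D3(BJ)/def2-SVP in the gas phase. Enthalpy then brings a barrier of 27.8 kcal/mol in enthalpy above the separated molecules at ωB97M-V/def2-TZVP//B3LYP-D3(BJ)/def2-SVP in the gas phase.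

The activation quantity that enters a rate constant is the difference between the saddle point and its reactants in the thermodynamic potential that governs a process at fixed temperature and pressure. The harmonic treatment of the vibrations yields a barrier of 41.3 kcal/mol in free energy (harmonic, 1 atm) above the separated molecules at ωB97M-V/def2-TZVP//B3LYP-D3(BJ)/def2-SVP in the gas phase. Treating the low modes after Grimme yields a barrier of 42.0 kcal/mol in free energy (low modes after Grimme, 1 atm) above the separated molecules at ωB97M-V/def2-TZVP//B3LYP-D3(BJ)/def2-SVP in the gas phase. The standard state is the remaining choice. With the other one, the harmonic treatment has a barrier of 39.4 kcal/mol in free energy (harmonic, 1 M) above the separated molecules at ωB97M-V/def2-TZVP//B3LYP-D3(BJ)/def2-SVP in the gas phase. For that same standard state, the Grimme treatment has a barrier of 40.1 kcal/mol in free energy (low modes after Grimme, 1 M) above the separated molecules at ωB97M-V/def2-TZVP//B3LYP-D3(BJ)/def2-SVP in the gas phase.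

What do other levels of theory give for the same structures? Keeping the structures of the saddle point and of the minima on both sides as B3LYP-D3(BJ)/def2-SVP gave them, the barrier in electronic energy above the separated molecules in the gas phase is 17.1 kcal/mol at B3LYP-D3(BJ)/def2-SVP, 19.3 kcal/mol at B3LYP-D3(BJ)/6-31G(d), 25.0 kcal/mol at B3LYP-D3(BJ)/def2-TZVP, 23.3 kcal/mol at PBE0-D3(BJ)/def2-TZVP and 29.8 kcal/mol at ωB97M-V/def2-TZVP. Taken one at a time, the comparisons begin here: set against B3LYP-D3(BJ)/def2-SVP, B3LYP-D3(BJ)/6-31G(d)//B3LYP-D3(BJ)/def2-SVP raises the barrier, counted from the separated molecules, by 2.2 kcal/mol; both barriers are in electronic energy in the gas phase. In the same comparison, set against B3LYP-D3(BJ)/def2-SVP, B3LYP-D3(BJ)/def2-TZVP//B3LYP-D3(BJ)/def2-SVP raises the barrier, counted from the separated molecules, by 7.9 kcal/mol; both barriers are in electronic energy in the gas phase. With the functional changed as well, set against B3LYP-D3(BJ)/def2-SVP, PBE0-D3(BJ)/def2-TZVP//B3LYP-D3(BJ)/def2-SVP raises the barrier, counted from the separated molecules, by 6.2 kcal/mol; both barriers are in electronic energy in the gas phase.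

Where does the step lead? The geometry's own level has a reaction energy that comes to 11.3 kcal/mol in electronic energy between the minima at the two ends of the path at B3LYP-D3(BJ)/def2-SVP in the gas phase. The path closes with a reaction energy that comes to 10.4 kcal/mol in electronic energy between the minima at the two ends of the path at ωB97M-V/def2-TZVP//B3LYP-D3(BJ)/def2-SVP in the gas phase.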